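`COC(=O)[N-:3][N+:6](C)=[CH2:7].C[CH:8]=[CH2:1]`

Two bonds have to be made: C7-C1 forms and N3-C8 forms. Within the partners, C7-N6 drops to a single bond and C1-C8 drops to a single bond. No bond is broken outright.

The molecules that bring these atoms are `COC(=O)[N-:3][N+:6](C)=[CH2:7]` and `C[CH:8]=[CH2:1]`. C7 is a methylene end next to the positively charged N6, and N3 carries the negative charge and the ester carbonyl. Joining both ends to the alkene closes a five-membered ring, `COC(=O)[N:3]1[N:6](C)[CH2:7][CH2:1][C@H:8]1C`. The saddle point located for this step has the exo shape.

How high is that saddle point, and what does the answer depend on? A convention comes before any value: barriers are counted from the separated molecules; unless something else is named they are given in electronic energy, in the gas phase, at ωB97M-V/def2-TZVP//B3LYP-D3(BJ)/def2-SVP. Under it, the step has a barrier in electronic energy above the separated molecules at ωB97M-V/def2-TZVP//B3LYP-D3(BJ)/def2-SVP in the gas phase that comes to 4.8 kcal/mol.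

What does the vibrational ground state do to this value? With that term included, the calculation gives a barrier in electronic energy with zero-point energy above the separated molecules at ωB97M-V/def2-TZVP//B3LYP-D3(BJ)/def2-SVP in the gas phase that comes to 6.4 kcal/mol.

And the thermal terms? The next kind of energy yields a barrier in enthalpy above the separated molecules at ωB97M-V/def2-TZVP//B3LYP-D3(BJ)/def2-SVP in the gas phase that comes to 5.7 kcal/mol.

What happens on passing to free energy? For the same saddle point there is a barrier in free energy (harmonic, 1 atm) above the separated molecules at ωB97M-V/def2-TZVP//B3LYP-D3(BJ)/def2-SVP in the gas phase that comes to 19.2 kcal/mol. As a shift, going from electronic energy to free energy (harmonic, 1 atm) at B3LYP-D3(BJ)/def2-SVP in the gas phase raises the barrier, counted from the separated molecules, by 14.4 kcal/mol.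

Does the handling of the soft vibrations matter here? Treated in the other way, they leave a barrier in free energy (low modes after Grimme, 1 atm) above the separated molecules at ωB97M-V/def2-TZVP//B3LYP-D3(BJ)/def2-SVP in the gas phase that comes to 19.2 kcal/mol.

Which concentration is meant? The standard state of a free energy for dissolved species is a fixed reference concentration of one mole per litre for every species, in place of the reference pressure used for a gas. On that basis the step shows a barrier in free energy (low modes after Grimme, 1 M) above the separated molecules at ωB97M-V/def2-TZVP//B3LYP-D3(BJ)/def2-SVP in the gas phase that comes to 17.3 kcal/mol.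

What do other levels make of identical geometries? Side by side, keeping the structures of the saddle point and of the minima on both sides as B3LYP-D3(BJ)/def2-SVP gave them, the barrier in electronic energy above the separated molecules in the gas phase is -0.7 kcal/mol at B3LYP-D3(BJ)/def2-SVP, 7.5 kcal/mol at B3LYP/6-31G(d), 5.6 kcal/mol at M06-2X/def2-TZVP, 5.7 kcal/mol at ωB97X-D/def2-TZVP and 4.8 kcal/mol at ωB97M-V/def2-TZVP. Against the level of the geometry, in electronic energy in the gas phase, the change from B3LYP-D3(BJ)/def2-SVP to B3LYP/6-31G(d)//B3LYP-D3(BJ)/def2-SVP raises the barrier, counted from the separated molecules, by 8.1 kcal/mol. Likewise, in electronic energy in the gas phase, the change from B3LYP-D3(BJ)/def2-SVP to M06-2X/def2-TZVP//B3LYP-D3(BJ)/def2-SVP raises the barrier, counted from the separated molecules, by 6.3 kcal/mol, and in electronic energy in the gas phase, the change from B3LYP-D3(BJ)/def2-SVP to ωB97X-D/def2-TZVP//B3LYP-D3(BJ)/def2-SVP raises the barrier, counted from the separated molecules, by 6.4 kcal/mol.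

What does a surrounding medium do? For one solvent, going from the gas phase to a conductor-like polarizable continuum model of toluene at B3LYP-D3(BJ)/def2-SVP, in electronic energy, raises the barrier, counted from the separated molecules, by 2.0 kcal/mol, while going from the gas phase to the SMD (solvation model based on density) continuum model of toluene at B3LYP-D3(BJ)/def2-SVP, in electronic energy, raises the barrier, counted from the separated molecules, by 1.1 kcal/mol. For the other, going from the gas phase to a conductor-like polarizable continuum model of acetonitrile at B3LYP-D3(BJ)/def2-SVP, in electronic energy, raises the barrier, counted from the separated molecules, by 3.6 kcal/mol, and going from the gas phase to the SMD (solvation model based on density) continuum model of acetonitrile at B3LYP-D3(BJ)/def2-SVP, in electronic energy, raises the barrier, counted from the separated molecules, by 2.8 kcal/mol.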